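In `N[CH:4](CO)[N+:2]#[C-:7]>>N[CH:4](CO)[C:7]#[N:2]`, the bond C4-C7 has to be made and the bond C4-N2 has to be broken. The bonds that change in this step: a carbon-carbon bond forms and a carbon-nitrogen bond breaks; the members of its class, steps that start from one molecule, drawn from a public data set and recomputed here, share this pattern. Membership goes by the changing bonds and by which of them share an atom, not by what else the molecule bears; the largest member has 10 non-hydrogen atoms.

The reactant `[C-:7]#[N+:2][CH:4](N)CO` is an isocyanide with a two-carbon backbone. C4 carries a hydrogen, a primary amino group, a hydroxymethyl group and, through N2, the isocyano group. The amino nitrogen is bonded directly to C4, and the hydroxyl oxygen is bonded to the methylene carbon next to C4. N2 is bonded to C4 and to C7, and a triple bond joins these two atoms of the isocyano group. As drawn, N2 bears a formal positive charge and the terminal atom C7 a formal negative charge. C7 carries no hydrogen and no other substituent. The three reacting atoms are C4, N2 and C7, and the two bonds that change share C4. The product `[N:2]#[C:7][CH:4](N)CO` is a nitrile, in which the new C4-C7 bond stands in place of the lost C4-N2 bond: C4 now bears the cyano carbon C7, C7 bears C4 and N2, and N2 is a terminal nitrogen. Its drawing carries no formal charges.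

Barriers from the minimum at the reactant end of the path, in electronic energy, in the gas phase, on geometries optimised at B3LYP-D3(BJ)/def2-SVP. This step's barrier is 31.6 kcal/mol at B3LYP-D3(BJ)/def2-SVP and 29.4 kcal/mol at ωB97M-V/def2-TZVP: it moves by -2.2 kcal/mol. Its class, 155 steps computed alike, has a median of +0.3 kcal/mol for that change, with eight of ten from -5.1 kcal/mol to +6.3 kcal/mol: this step lies inside that span. A small median move, +0.3 kcal/mol: the allowance is what to mind; take the barrier at B3LYP-D3(BJ)/def2-SVP of a next step computed alike and add the median of its class; the barrier at ωB97M-V/def2-TZVP should lie within 6.0 kcal/mol of that: in the class itself that held for eight of ten or more of the steps. This step's own barriers, 31.6 kcal/mol at B3LYP-D3(BJ)/def2-SVP and 29.4 kcal/mol at ωB97M-V/def2-TZVP, differ by 2.2 kcal/mol; adding the median gives 31.9 kcal/mol and leaves 2.5 kcal/mol: within the allowance; on this step the median added makes the miss larger, not smaller. This step is itself among the 155 steps counted.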